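Reading this as a synthetic chemist, I begin with the drawing. Start at the reactant end of the path, with the two partners on the page: `[CH:2]#[N+:3][CH2-:6]` and `Fc1ccc(C[C:1]#[CH:4])cc1`. The step leads to `Fc1ccc(C[C:1]2=[CH:4][CH2:6][N:3]=[CH:2]2)cc1`. As drawn, from left to right, this step is a 1,3-dipolar cycloaddition of a nitrile ylide to an alkyne.

In the nitrile ylide, N3 carries the formal plus charge and C6, a methylene carbon, the formal minus charge. C2 is the terminal carbon, joined to N3 by a triple bond and bearing one hydrogen. In the alkyne, C4 is the terminal carbon with its hydrogen, and C1 carries the para-fluorobenzyl group. Two bonds form: C2-C1 and C6-C4. C1-C4 and C2-N3 are each drawn triple on the left and double on the right. The product holds a five-membered ring. In that ring, C6 is the methylene carbon joining C4 to N3, while C1 keeps the para-fluorobenzyl group and C4 keeps its hydrogen.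

The drawing leaves two things open: where along the path the transition state lies, and how the two new bonds share out their change. Now the conventions for the numbers: unless the sentence names something else, read every energy as electronic energy at B3LYP-D3(BJ)/def2-SVP in the gas phase and every barrier as measured from the complex of the two partners. For the bonds, by bond order is meant the Wiberg bond order in the IAO basis, by charge the IAO charge.

Take C2-C1 and C6-C4 as the two bonds to watch: at 25% of the stretch of the path in which the bonds change, the electronic energy at B3LYP-D3(BJ)/def2-SVP in the gas phase is 11.9 kcal/mol above the complex of the two partners, with C2-C1 at 2.45 Å (bond order 0.20), C6-C4 at 2.47 Å (0.21).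

Where does the transition state lie? 26% of the stretch of the path in which the bonds change lies before the transition state. The step has a 12.0 kcal/mol barrier at B3LYP-D3(BJ)/def2-SVP in the gas phase, in electronic energy, above the complex of the two partners. Beside it stands a 13.0 kcal/mol barrier at ωB97M-V/def2-TZVP//B3LYP-D3(BJ)/def2-SVP in the gas phase, in electronic energy, above the complex of the two partners.

How far have the forming bonds come at that saddle point? The two forming bonds have made 20% of their change in bond order at the transition state, on average: by that measure (under 40% early, over 60% late) it is early; where it lies on the way, in per cent of the stretch, is another measure.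

Do C2-C1 and C6-C4 change one after the other, or side by side? Along the path C6-C4 and C2-C1 change together. Bond by bond, C2-C1 has made half of its change by 51% of the stretch of the path in which the bonds change, and C6-C4 has made half of its change by 47% of that stretch.

Now look at C2-C1 and C6-C4 once more: at 75% of the stretch of the path in which the bonds change, the electronic energy at B3LYP-D3(BJ)/def2-SVP in the gas phase is 35.5 kcal/mol below the complex of the two partners, with C2-C1 at 1.86 Å (bond order 0.83), C6-C4 at 1.91 Å (0.84).

At 75% of that stretch the path is not yet at its end: the energy there lies 51.0 kcal/mol above the minimum at the product end of the path. The step as a whole comes to a -86.5 kcal/mol reaction energy at B3LYP-D3(BJ)/def2-SVP in the gas phase, in electronic energy, between the minima at the two ends of the path.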